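Bonds to make and break in `CCC/[C:4](C)=[S+:9]/[O-:6].C[C:5]#[C:1]C=O>>CCC[C@@:4]1(C)[S:9][O:6][C:5](C)=[C:1]1C=O`: C4-C1 and O6-C5 form, and the drawing marks none as broken. As drawn, from left to right, this step is a 1,3-dipolar cycloaddition of a sulfine (a thiocarbonyl oxide) to an alkyne. This sulfine has two forms, and this step starts from the one with the larger group on carbon across from the oxygen; its barrier and reaction energy count from that form alone.

The sulfine `CCC/[C:4](C)=[S+:9]/[O-:6]` has C4 carrying a propyl group and a methyl group, and C4-S9 is drawn double. S9 holds O6 by a single bond, with a formal plus charge on S9 and a formal minus charge on O6. The alkyne `C[C:5]#[C:1]C=O` has a methyl group on C5 and an aldehyde group on C1. The product is `CCC[C@@:4]1(C)[S:9][O:6][C:5](C)=[C:1]1C=O`. There C4-S9 drops to a single bond, and C1-C5, a triple bond in the alkyne, is a double bond. The five ring atoms run C4, S9, O6, C5, C1, and the formal charges are gone. C4 now has four different neighbours, propyl, methyl, S9 and C1, and it is drawn with one defined configuration.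

Every barrier is taken from the separated molecules; every structure stays as optimised in the gas phase; a solvent model changes the energy alone; one level serves throughout, B3LYP-D3(BJ)/def2-SVP, and the energies are electronic. For this step the calculation gives a barrier of 6.2 kcal/mol in the gas phase and of 10.2 kcal/mol in a conductor-like polarizable continuum model of acetonitrile: the change of medium shifts the barrier by +4.0 kcal/mol. Across the 695 steps counted in this class, the shifts centre on a median of +3.1 kcal/mol, with eight of ten inside +1.5 kcal/mol to +4.2 kcal/mol; this step belongs to those counted and lies within that span. If a further step of this class is in question, to get the barrier in the conductor-like model of acetonitrile, add 3.1 kcal/mol to the one in the gas phase; the margin on that is 1.6 kcal/mol (so far does the span reach from its median); no error of a continuum model is in that margin, only the spread of the shift; with 1.6 kcal/mol of margin on 3.1 kcal/mol, eight cases of ten share the sign of the shift, while its size runs from +1.5 kcal/mol to +4.2 kcal/mol. On the present step 6.2 kcal/mol plus 3.1 kcal/mol comes out at 9.3 kcal/mol; the calculation in the conductor-like model of acetonitrile gives 10.2 kcal/mol, a distance of 0.9 kcal/mol, inside the margin; had nothing been added, 4.0 kcal/mol would lie between the two. The def2-SVP basis is too small for the bonds of oxidised sulfur. This step's gas-phase barrier is better taken from ωB97M-V/def2-TZVP, which on the same geometries gives 17.8 kcal/mol.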